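`COC(OC)[C:8]#[N+:3][N-:6]/[CH:1]=[N:5]/C`

The bonds at stake are C8-N5, C8-N3, N6-C1 and C1-N5, in the reaction `COC(OC)[C:8]#[N+:3][N-:6]/[CH:1]=[N:5]/C>>COC(OC)[c:8]1[n:5](C)[cH:1][n:6][n:3]1`. As drawn, from left to right, this step is a ring closure of an N-imidoyl nitrile imine to a 4H-1,2,4-triazole.

What does the open chain hold? C8 carries a dimethoxymethyl group, a carbon bearing one hydrogen and two methoxy groups, and C8 is triple-bonded to N3. N3 bears the formal positive charge and is bonded to N6, which bears the formal negative charge. N6 is singly bonded to C1, a carbon with one hydrogen. C1 is double-bonded to N5, and N5 carries a methyl group.

Which bond has to be made, and which broken? N5, at one end of the chain, joins C8 at the other: C8-N5 forms. No bond breaks in the drawing.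

What happens to the bonds along the chain? C8-N3 drops to a double bond, N6-C1 rises to a double bond, and C1-N5 drops to a single bond.

What is new in the product? It holds a five-membered ring of carbon and nitrogen atoms, closed by C8-N5. N3 and N6 bear no formal charge, and N5 now bears its methyl group alongside bonds to C8 and C1.

Harmonic frequencies, geometries and energies all come from B3LYP-D3(BJ)/def2-SVP; an ideal gas, 1 atm, 298.15 K; both barriers are heights above the reactant at its lowest located minimum; throughout this class one molecule passes through the saddle point. The Gibbs free energy of activation is the electronic barrier plus the changes in zero-point energy and thermal enthalpy, plus the entropy term, which is minus the temperature times the change in entropy. A barrier of 7.1 kcal/mol in free energy stands beside this step's electronic barrier of 6.9 kcal/mol: the correction is +0.2 kcal/mol. Taken alone the entropy term amounts to +1.2 kcal/mol; with one molecule, translation is kept and rotation nearly so, and what changes is vibration.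

+0.6 kcal/mol is the median correction over 65 of the class's steps, and 0.0 kcal/mol to +1.2 kcal/mol holds four in five of them; the step told here lies inside that range. The electronic barrier of a further step, raised by 0.6 kcal/mol, estimates the barrier in free energy; the margin, 0.6 kcal/mol, was enough for at least four in five counted steps. Tried on this step: 6.9 kcal/mol and 0.6 kcal/mol add up to 7.5 kcal/mol; the calculation gives 7.1 kcal/mol: 0.4 kcal/mol off, inside the margin.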